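Two bonds have to be made in `C[CH:8]=[N+:7]=[N-:6].CCO[C:4]1=[CH:9]CCC1>>CCO[C@@:4]12CCC[C@@H:9]1[N:6]=[N:7][C@H:8]2C`: C8-C4 and N6-C9. I check the left molecule. C8 carries one methyl group and one hydrogen, and it is double-bonded to N7. N7 is double-bonded to N6, the terminal nitrogen. N7 is drawn with a plus sign, N6 with a minus sign. So C8, N7 and N6 form a chain, and the two ends of that chain take up the new bonds.

Now the right molecule. It is a five-membered carbon ring with one double bond. That double bond joins C4 and C9. C4 bears the ethoxy group through its oxygen, and C9 bears one hydrogen. Those two ring atoms take up the new bonds: C4 goes to C8, and C9 goes to N6.

I count around the new ring in the drawn product: C4, C8, N7, N6, C9. That makes a ring of five atoms, and it shares C4-C9 with the old carbon ring. I commit to that count. C4-C9 drops to a single bond. C8-N7 drops to a single bond. The product drawing has a double bond between N6 and N7, and the two signs on the nitrogens are gone. C4, C8 and C9 each carry a stereo mark in the product.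

The step drawn here, read from left to right, is a 1,3-dipolar cycloaddition of a diazo compound to an alkene.

I fix my conventions now. Unless something else is named, barriers are counted from the complex of the two partners and given in electronic energy, in the gas phase, at B3LYP-D3(BJ)/def2-SVP. Charges are IAO charges and bond orders are Wiberg bond orders in the IAO basis.

I walk the path from the reactant end. The bonds I watch are C8-C4 and N6-C9. Once 27% of the stretch of the path in which the bonds change lies behind, the electronic energy at B3LYP-D3(BJ)/def2-SVP in the gas phase has come to 19.7 kcal/mol above the complex of the two partners; C8-C4 measures 2.37 Å (bond order 0.21), N6-C9 measures 2.35 Å (0.20).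

Where does the transition state lie? 37% of the stretch of the path in which the bonds change lies before the transition state.

How high does it stand? The calculation gives a 21.1 kcal/mol barrier at B3LYP-D3(BJ)/def2-SVP in the gas phase, in electronic energy, above the complex of the two partners. Beside it stands a 23.4 kcal/mol barrier at ωB97M-V/def2-TZVP//B3LYP-D3(BJ)/def2-SVP in the gas phase, in electronic energy, above the complex of the two partners.

How far have the forming bonds come there? The two forming bonds have made 34% of their change in bond order at the transition state, on average: by that measure (under 40% early, over 60% late) it is early; where it lies on the way, in per cent of the stretch, is another measure.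

I commit to one description of the path. Along the path the bonds change in one stage.

I go on along the path and look again at C8-C4 and N6-C9. Once 77% of the stretch of the path in which the bonds change lies behind, the electronic energy at B3LYP-D3(BJ)/def2-SVP in the gas phase has come to 0.2 kcal/mol above the complex of the two partners; C8-C4 measures 1.81 Å (bond order 0.81), N6-C9 measures 1.88 Å (0.75).

The point at 77% of that stretch is not the path's end: its energy stands 23.9 kcal/mol above the minimum at the product end of the path. The whole step comes to a reaction energy of -23.7 kcal/mol at B3LYP-D3(BJ)/def2-SVP in the gas phase, in electronic energy, between the minima at the two ends of the path. B3LYP-D3(BJ)/def2-SVP puts this step's reaction energy too high: on the same geometries ωB97M-V/def2-TZVP gives -32.3 kcal/mol.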